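Which bonds are made and broken when the nitrone and the alkene of `C=CC[N+:2](=[CH2:5])[O-:1].C/[CH:3]=[CH:8]/C(F)(F)F>>C=CC[N:2]1[CH2:5][C@H:3](C)[C@@H:8](C(F)(F)F)[O:1]1` combine, and how high is the barrier of this step?

Two bonds have to be made, C5-C3 and O1-C8, and none has to be broken outright: C5-N2 drops to a single bond and C3-C8 drops to a single bond. The nitrone `C=CC[N+:2](=[CH2:5])[O-:1]` supplies three of the ring atoms. Its chain runs O1, N2, C5: O1 bears a formal negative charge, N2 bears a formal positive charge, and N2 is doubly bonded to the methylene end C5. An allyl group also stands on N2. Its terminal double bond is drawn unchanged on both sides of the arrow, so that group is a spectator here. The alkene `C/[CH:3]=[CH:8]/C(F)(F)F` supplies the other two ring atoms, C3 and C8. C3 bears a methyl group, C8 bears a trifluoromethyl group, and the two groups are drawn trans across the double bond.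

The orientation can be read from the labels. The methylene end C5 joins C3, the carbon with the methyl group, and the oxygen O1 joins C8, the carbon with the trifluoromethyl group.

The product `C=CC[N:2]1[CH2:5][C@H:3](C)[C@@H:8](C(F)(F)F)[O:1]1` is an isoxazolidine, a saturated five-membered ring that runs N2, C5, C3, C8, O1 and closes back on N2. Both formal charges of the nitrone are gone in it: N2 has three single bonds, to the allyl group, C5 and O1, and O1 has two, to N2 and C8. C3 and C8 are stereocentres, each bearing one hydrogen and its substituent, and the allyl double bond stays outside the ring. At the saddle point the reacting atoms O1, N2, C5, C3 and C8 form a ring of five atoms, and the transition state is endo. Endo and exo go by the alkene's methyl group here, and not by its trifluoromethyl group.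

Energies are electronic, at B3LYP-D3(BJ)/def2-SVP; the barrier is counted from the complex of the two partners; each number in a solvent rests on single points at the gas-phase geometries and is set against the gas phase; 0.5 kcal/mol or less counts as about the same. For this step the calculation finds a barrier of 11.9 kcal/mol in the gas phase. For acetonitrile, the conductor-like model raises the barrier by 1.5 kcal/mol; SMD raises it by 0.9 kcal/mol. For toluene, the conductor-like model raises the barrier by 0.8 kcal/mol; SMD raises it by 0.5 kcal/mol: the second counts as about the same as in the gas phase. Acetonitrile leaves the barrier 0.7 kcal/mol above where toluene leaves it, both in the conductor-like model. The charges are IAO charges. The labelled atoms are O1, N2 and C5 of the nitrone and C3 and C8 of the alkene as drawn: C5-C3 and O1-C8 form, and C5-N2 and C3-C8 drop to single bonds. At the transition state the labelled atoms bear 0.25 e less charge, signs aside, than at the reactant end of the path. Of every 100 steps computed alike whose labelled atoms bear over 0.10 e less charge, signs aside, at the transition state, acetonitrile in the conductor-like model lowers the barrier in 31, leaves it about the same in 36 and raises it in 33: this step is one of the 33 with the higher barrier; in SMD acetonitrile raises this step's barrier.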